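Student: How much does the barrier for joining `[O-:6][N+:7]#[C:3]Cl` and `COC(=O)[C:5]#[C:9]C(C)(C)C` differ from one level of theory to another?

Tutor: Start with the drawing. In the first molecule a chlorine sits on C3, and C3 is triple-bonded to N7, which carries O6. In the second, C5 bears the ester group, C9 bears the tert-butyl group, and a triple bond joins C5 and C9. C3-C9 forms and O6-C5 forms, which gives the product `COC(=O)[c:5]1[o:6][n:7][c:3](Cl)[c:9]1C(C)(C)C`. Its drawn ring has five atoms, with the chlorine on C3, the tert-butyl group on C9 and the ester group on C5. At the saddle point, the reacting atoms form a ring of five atoms.

The calculation located that saddle point, and the minima on both sides of it, at B3LYP-D3(BJ)/def2-SVP in the gas phase. Every other level here is a single point on those geometries. Three questions are open. What does going to each other level do to the barrier? How high is the barrier at each level? And what is the reaction energy at each? Energies are given in electronic energy at B3LYP-D3(BJ)/def2-SVP in the gas phase, unless something else is named, and a barrier is counted from the separated molecules.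

Take the shifts first. We begin with B3LYP/def2-SVP, which is the geometry's own level stripped of its dispersion term. At B3LYP-D3(BJ)/def2-SVP, in electronic energy, the D3(BJ) dispersion term lowers the barrier, counted from the separated molecules, by 8.1 kcal/mol. Two levels remain, and each is again a single point on the same geometries. For the first of these, in electronic energy in the gas phase, the change from B3LYP-D3(BJ)/def2-SVP to ωB97X-D/6-311+G(d,p)//B3LYP-D3(BJ)/def2-SVP raises the barrier, counted from the separated molecules, by 5.8 kcal/mol. For the second, in electronic energy in the gas phase, the change from B3LYP-D3(BJ)/def2-SVP to ωB97X-D/def2-TZVP//B3LYP-D3(BJ)/def2-SVP raises the barrier, counted from the separated molecules, by 8.2 kcal/mol.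

Now the barriers themselves, level by level. With the saddle point and the minima on both sides kept as optimised at B3LYP-D3(BJ)/def2-SVP, the barrier in electronic energy above the separated molecules in the gas phase comes to 7.2 kcal/mol at B3LYP-D3(BJ)/def2-SVP, 15.3 kcal/mol at B3LYP/def2-SVP, 12.9 kcal/mol at ωB97X-D/6-311+G(d,p) and 15.4 kcal/mol at ωB97X-D/def2-TZVP.

What about the whole step, from the two reactants to the ring? The calculation arrives at a reaction energy of -87.3 kcal/mol in electronic energy between the separate, relaxed molecules of the two sides at B3LYP-D3(BJ)/def2-SVP in the gas phase. Beside that stands a reaction energy of -77.9 kcal/mol in electronic energy between the separate, relaxed molecules of the two sides at B3LYP/def2-SVP//B3LYP-D3(BJ)/def2-SVP in the gas phase. The remaining two are a reaction energy of -87.8 kcal/mol in electronic energy between the separate, relaxed molecules of the two sides at ωB97X-D/6-311+G(d,p)//B3LYP-D3(BJ)/def2-SVP in the gas phase and a reaction energy of -85.1 kcal/mol in electronic energy between the separate, relaxed molecules of the two sides at ωB97X-D/def2-TZVP//B3LYP-D3(BJ)/def2-SVP in the gas phase.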